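Look at the two reactants, `[NH:2]=[CH2:1]` and `C[CH2:6][CH:7](C)[NH2:8]`, and at what the forecaster thought on seeing them. The forecaster pictured a group transfer around a ring of the reacting atoms. It reasoned that the migrating atom C6 was a saturated carbon with no pi system to support it. C6 would then have to be bound partly to both C7 and C1 at the transition state, and the forecaster judged that arrangement to be unfavourable. Transfers of a saturated carbon between two carbons should carry very high barriers, the forecaster argued. It thought that the shift of H8 between the two nitrogens would be the easy part and that it would help by polarising the system. The forecaster expected this help to take something off the barrier, and it expected contact between the two reactants to offset a further part of the cost.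

What about the look of the transition state? The forecaster reasoned that each bond lost would be replaced by one of the same kind. With such symmetry between the two sides, it expected a central transition state. Both partial carbon-carbon bonds should then be stretched to long values of much the same size, with the forming one guessed a shade longer than the breaking one.

Before any number, read the drawn structures yourself. The products are `[H]/[N:8]=[CH:7]\C` and `C[CH2:6][CH2:1][NH2:2]`. Between reactants and products C1-C6 forms and N2-H8 forms, while C6-C7 breaks and H8-N8 breaks. C7-N8 rises to a double bond, and C1-N2 drops to a single bond. At the saddle point the reacting atoms form a ring of six atoms.

The RGD1 data set reports no path followed from this saddle point at a DFT level; it assigned the saddle point to this reaction with a trained classifier. The saddle point and the energies are the set's: electronic energies at B3LYP-D3/TZVP in the gas phase, each side as the set optimised it, each molecule on its own. Ours, at B3LYP-D3(BJ)/def2-SVP on the set's geometries, are the bond orders (Wiberg, IAO basis) and the IAO charges.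

How long are the two carbon-carbon contacts in that ring? The optimised saddle point has C1-C6 measuring 2.42 Å at the transition state. On this forming contact, the forecast of 2.25 Å for C1-C6 was 0.17 Å too short. Now turn to the bond that the ethyl group gives up, where you find C6-C7 measuring 2.65 Å. The forecast of 2.20 Å for C6-C7 was 0.45 Å too short. The hydrogen sits with H8-N8 measuring 1.10 Å and N2-H8 measuring 1.55 Å.

How far has each bond come? The bond orders speak to that: C6-C7 has made 73% of its change in bond order, and C1-C6 has made 35% of its change in bond order. For the two bonds to hydrogen, H8-N8 has made 30% of its change in bond order, and N2-H8 has made 27% of its change in bond order. You can place the breaking carbon-carbon bond against its partner: C6-C7 is further along than C1-C6 at the transition state. The two carbon-nitrogen bonds show a C7-N8 bond order of 1.56 at the transition state and a C1-N2 bond order of 1.63. And the average? On average the four forming and breaking bonds stand at 41% of their change in bond order. As to where that puts the saddle point, the blind forecast that the transition state would be central holds: the saddle point is central.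

Now the energies. Across the step the calculation finds a -4.0 kcal/mol reaction energy. For the way back you have a reverse barrier of 72.8 kcal/mol above the separate products. And how high is the forward climb? It comes out as a barrier of 68.8 kcal/mol above the separate reactants. For that height, the blind forecast of 70.0 kcal/mol for the barrier was 1.2 kcal/mol too high, which counts as a hit. A second calculation, at the more reliable ωB97M-V/def2-TZVP//B3LYP-D3(BJ)/def2-SVP and with each molecule at its lowest located minimum, gives this step a forward barrier of 78.1 kcal/mol.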